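Which groups sit on the reacting atoms of `C[S:5](C)=O.O=[N+]([O-])c1ccc([C:2](=[O:4])[O:7][OH:9])cc1>>C[S:5](C)(=O)=[O:9].O=[N+]([O-])c1ccc([C:2]([OH:4])=[O:7])cc1`? S5 bears two methyl groups and one doubly bonded oxygen, and those three neighbours are all it has. C2 is bonded to O4 by a double bond, to O7 by a single bond, and to a carbon of a benzene ring. O7 is joined to O9 by a single bond, and O9 bears H9, so the chain from C2 runs through two oxygens to a hydrogen. Next to these atoms, the benzene ring carries a nitro group para to the ring carbon that bears C2, drawn with a positive nitrogen and a negative oxygen.

The step drawn here, read from left to right, is an oxidation of a sulfoxide to a sulfone by a peracid.

Which bonds form? S5-O9 forms, and H9-O4 forms. These are the two new bonds, one from sulfur to oxygen and one from oxygen to hydrogen.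

Which bonds break? O9-H9 breaks, and O9-O7 breaks. Both of them start from O9, the oxygen that ends on S5. O9 trades its two drawn partners, O7 and H9, for a single partner, S5, joined to it by a double bond as drawn.

What happens at C2, whose three neighbours stay the same? O7-C2 rises to a double bond, and C2-O4 drops to a single bond. O4, the carbonyl oxygen of the peracid, becomes the hydroxyl oxygen of the acid and bears H9. O7, the peroxide oxygen bonded to C2, becomes the carbonyl oxygen.

Where do the two molecules end up? S5 now has four neighbours: the two methyl groups, the oxygen it began with, and O9, both oxygens drawn double. That is the sulfone on the right of the arrow. C2 stands in a carboxylic acid group on the same benzene ring. The two methyl groups, the ring and the nitro group are drawn alike on both sides, and H9 is the one hydrogen that changes its place. The drawing puts all these bond changes in the same step.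

Where on the path between these two ends does the saddle point lie?

Energies are electronic, at B3LYP-D3(BJ)/def2-SVP in the gas phase, counted from the complex of the two partners; how far a bond has come means the share made of its change in Wiberg bond order between the path's two ends. The step has a barrier of 10.8 kcal/mol and a reaction energy of -68.9 kcal/mol. The saddle point in numbers: S5-O9 2.15 Å (bond order 0.32), H9-O4 1.71 Å (bond order 0.12), O9-H9 1.00 Å (bond order 0.73) and O9-O7 1.77 Å (bond order 0.54).

The 47 steps of its class, computed alike, have a median of 24% for how far the four forming and breaking bonds have come at the saddle point, and eight of ten lie between 21% and 26%; here it is 22% on the mean: this step lies at the lower edge of that span, within a point of its end. Halved at the median of their reaction energies, -64.1 kcal/mol, these steps show a median of 23% at the saddle points of the more downhill half and of 25% in the other half: 2 points apart, the more downhill half the less far along, but step by step the tie is weak (a correlation of +0.46 between reaction energy and progress; under +0.50): in this class the two halves do not part clearly; this step is of the more downhill half. From class to class: of the 167 classes computed alike, the third whose median reaction energies are the most downhill (-107.9 kcal/mol to -35.0 kcal/mol) has its classes' saddle points at a median of 26%, the middle third 39%, the third at the uphill end (-7.8 kcal/mol to +38.4 kcal/mol) 51%; this step's class, at -64.1 kcal/mol, is of the first third; for related steps textbooks know this direction, the more downhill the earlier the saddle point, as the Hammond postulate. Eight of ten or more of the steps of this step's class keep within 3 points of its median; allow for as much on a next step of the class. A basis as small as def2-SVP describes oxidised sulfur poorly. This step's reaction energy is better taken from ωB97M-V/def2-TZVP, which on the same geometries gives -82.9 kcal/mol. At ωB97M-V/def2-TZVP the median reaction energy for this step's class would be about -78 kcal/mol in place of -64.1 kcal/mol.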